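The groups on and next to the reacting atoms can be read off the drawing of the step, `Fc1cccc([C:5]([CH:9]=[C:4]=[O:7])=[O:8])c1.C[C:1]#[CH:6]>>C[c:1]1[c:4](=[O:7])[cH:9][c:5](-c2cccc(F)c2)[o:8][cH:6]1`. As drawn, from left to right, this step is a [4+2] cycloaddition of an alpha-oxoketene with an alkyne to a 4H-pyran-4-one. On the left stand two molecules. One is `[O:7]=[C:4]=[CH:9][C:5](=[O:8])c1cccc(F)c1`, a ketene in which C9 bears one hydrogen and is joined to the ketene carbon C4 by a double bond and to C5 by a single bond. C5 is a ketone carbon: it bears the carbonyl oxygen O8 and a phenyl ring with fluorine meta to the point of attachment. The ketene carbon C4 bears O7. The partner is `[CH:6]#[C:1]C`, propyne, in which C1 is the internal alkyne carbon and bears the methyl group, while C6 is the terminal alkyne carbon and bears one hydrogen. On the right stands a single molecule, `C[c:1]1[cH:6][o:8][c:5](-c2cccc(F)c2)[cH:9][c:4]1=[O:7]`, which contains a six-membered ring with one oxygen atom in it. Two bonds are new on the product side: O8-C6 joins the ketone oxygen to the terminal alkyne carbon, and C4-C1 joins the ketene carbon to the methyl-bearing alkyne carbon. The ring runs C1, C4, C9, C5, O8, C6, with C4 now a ring carbonyl carbon flanked by C1 and C9. No drawn connection between two atoms is gone. C5-O8 drops to a single bond, C9-C4 drops to a single bond, C5-C9 rises to a double bond, and C6-C1 drops from a triple to a double bond. The comparison is of electronic energies in the gas phase; the geometries come from B3LYP-D3(BJ)/def2-SVP and stay the same at both levels; reaction energies are differences between the separate, relaxed molecules of the two sides. The reaction energy of this step is -56.6 kcal/mol at B3LYP/def2-SVP, -62.7 kcal/mol at B3LYP-D3(BJ)/def2-SVP: a shift of -6.1 kcal/mol. For this class (277 counted steps), the median shift is -6.0 kcal/mol and eight of ten fall between -7.2 kcal/mol and -4.8 kcal/mol; this step is among those counted and lies inside that span. Given a further step of the class, take 6.0 kcal/mol off the value at B3LYP/def2-SVP, and the result estimates that step's reaction energy at B3LYP-D3(BJ)/def2-SVP, usually to within 1.2 kcal/mol (how far that span reaches from its median); such a margin covers the move from one level to the other and says nothing of the error left at the second. Applied to this step, the rule turns -56.6 kcal/mol into -62.6 kcal/mol (less 6.0 kcal/mol); the calculation at B3LYP-D3(BJ)/def2-SVP has -62.7 kcal/mol, 0.1 kcal/mol away, inside the margin.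

How often such an estimate holds was counted on some computed cases of the class; for further cases it may hold less often.

On the same geometries the more reliable ωB97M-V/def2-TZVP gives this step a reaction energy of -55.7 kcal/mol.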